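How high is the barrier of the step `Fc1c(F)c(F)c(N2CC[C:3](=[O+:1][O-:2])[CH2:4]C2)c(F)c1F>>Fc1c(F)c(F)c(N2CC[C:3]([O:1][OH:2])=[CH:4]C2)c(F)c1F`, and what number does each level of theory give on one set of optimised geometries?

The H4-O2 bond has to form and the H4-C4 bond has to break. H4 starts on C4, the ring carbon next to C3, and ends on O2, the outer oxygen of the pair attached to C3. C4-C3 rises to a double bond and C3-O1 drops to a single bond. In the reactant O1 carries a positive and O2 a negative formal charge; the product as drawn has neither. The ring has six atoms, and its nitrogen bears the pentafluorophenyl group. As drawn, from left to right, this step is a 1,4-shift of a hydrogen from the syn alkyl group of a carbonyl oxide to its end oxygen.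

The saddle point and the minima on both sides were optimised at B3LYP-D3(BJ)/def2-SVP, and each further level here is a single point on those geometries. What barrier and reaction energy does the geometry's own level give? What shift does each of the other levels bring? Energies are given in electronic energy at B3LYP-D3(BJ)/def2-SVP in the gas phase and a barrier is counted from the minimum at the reactant end of the path, unless something else is named.

For the geometry's own level, the calculation finds a barrier of 15.0 kcal/mol above the minimum at the reactant end of the path, in electronic energy at B3LYP-D3(BJ)/def2-SVP in the gas phase. The path closes with a reaction energy of -19.2 kcal/mol between the minima at the two ends of the path, in electronic energy at B3LYP-D3(BJ)/def2-SVP in the gas phase.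

What part does the dispersion term play? With that term removed, the same geometries give a barrier of 14.8 kcal/mol above the minimum at the reactant end of the path, in electronic energy at B3LYP/def2-SVP//B3LYP-D3(BJ)/def2-SVP in the gas phase. The two ends of the path then stand at a reaction energy of -19.6 kcal/mol between the minima at the two ends of the path, in electronic energy at B3LYP/def2-SVP//B3LYP-D3(BJ)/def2-SVP in the gas phase. At B3LYP-D3(BJ)/def2-SVP, in electronic energy, the D3(BJ) dispersion term moves the barrier, counted from the minimum at the reactant end of the path, by 0.2 kcal/mol: the two values count as about the same.

Now the basis set changes while the functional stays. On those same geometries, the new basis set gives a barrier of 16.3 kcal/mol above the minimum at the reactant end of the path, in electronic energy at B3LYP-D3(BJ)/def2-TZVP//B3LYP-D3(BJ)/def2-SVP in the gas phase. Its counterpart for the whole step is a reaction energy of -18.5 kcal/mol between the minima at the two ends of the path, in electronic energy at B3LYP-D3(BJ)/def2-TZVP//B3LYP-D3(BJ)/def2-SVP in the gas phase. In electronic energy in the gas phase, the change from B3LYP-D3(BJ)/def2-SVP to B3LYP-D3(BJ)/def2-TZVP//B3LYP-D3(BJ)/def2-SVP raises the barrier, counted from the minimum at the reactant end of the path, by 1.3 kcal/mol.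

Three other functionals remain, all on that same basis set. The first of them gives a barrier of 13.8 kcal/mol above the minimum at the reactant end of the path, in electronic energy at PBE0-D3(BJ)/def2-TZVP//B3LYP-D3(BJ)/def2-SVP in the gas phase. For the whole step it gives a reaction energy of -19.2 kcal/mol between the minima at the two ends of the path, in electronic energy at PBE0-D3(BJ)/def2-TZVP//B3LYP-D3(BJ)/def2-SVP in the gas phase. In electronic energy in the gas phase, the change from B3LYP-D3(BJ)/def2-SVP to PBE0-D3(BJ)/def2-TZVP//B3LYP-D3(BJ)/def2-SVP lowers the barrier, counted from the minimum at the reactant end of the path, by 1.2 kcal/mol.

The second gives a barrier of 15.0 kcal/mol above the minimum at the reactant end of the path, in electronic energy at M06-2X/def2-TZVP//B3LYP-D3(BJ)/def2-SVP in the gas phase. Its value for the whole step is a reaction energy of -24.0 kcal/mol between the minima at the two ends of the path, in electronic energy at M06-2X/def2-TZVP//B3LYP-D3(BJ)/def2-SVP in the gas phase. In electronic energy in the gas phase, the change from B3LYP-D3(BJ)/def2-SVP to M06-2X/def2-TZVP//B3LYP-D3(BJ)/def2-SVP moves the barrier, counted from the minimum at the reactant end of the path, by 0.0 kcal/mol: the two values count as about the same.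

The third gives a barrier of 15.9 kcal/mol above the minimum at the reactant end of the path, in electronic energy at ωB97X-D/def2-TZVP//B3LYP-D3(BJ)/def2-SVP in the gas phase. The step as a whole comes to a reaction energy of -19.5 kcal/mol between the minima at the two ends of the path, in electronic energy at ωB97X-D/def2-TZVP//B3LYP-D3(BJ)/def2-SVP in the gas phase. In electronic energy in the gas phase, the change from B3LYP-D3(BJ)/def2-SVP to ωB97X-D/def2-TZVP//B3LYP-D3(BJ)/def2-SVP moves the barrier, counted from the minimum at the reactant end of the path, by 0.9 kcal/mol: the two values count as about the same.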